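`O=[C:7]1[CH:6]=[C:2](Br)[C@@H:4]1F`

Bonds to track here: C7-C4 breaks. No other sigma bond is cut and no atom joins or leaves, so reactant and product are isomers. C7-C6 rises to a double bond. C2-C4 rises to a double bond as well. C6-C2 drops to a single bond. The whole change, labels on the reacting atoms: `O=[C:7]1[CH:6]=[C:2](Br)[C@@H:4]1F>>O=[C:7]=[CH:6]/[C:2](Br)=[CH:4]/F`.

The starting molecule is `O=C1C=C(Br)[C@@H]1F`, a four-membered carbocycle with one carbonyl group and one double bond in the ring. With labels it is `O=[C:7]1[CH:6]=[C:2](Br)[C@@H:4]1F`. Going round the ring: C7 is the carbonyl carbon, bonded to C6 and to C4. C6 carries one hydrogen and is double-bonded to C2. C2 carries the bromine and is bonded to C4. C4 is the stereocentre, carrying the fluorine and one hydrogen, and it is bonded back to C7. So the bond that breaks has the carbonyl carbon at one end and the fluorine-bearing carbon at the other, and the bromine stands on the ring atom next to that fluorine-bearing carbon.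

The product is `O=C=C/C(Br)=C/F`, labelled `O=[C:7]=[CH:6]/[C:2](Br)=[CH:4]/F`, an open chain with no ring left: four carbons in a row, capped at one end by the oxygen. The oxygen stays on C7, which now has two double bonds, one to the oxygen and one to C6. C6 keeps its single hydrogen and links that cumulated end to the alkene. The bromine stays on C2, now an alkene carbon. The fluorine and the hydrogen stay on C4, now the chain end at the other side. C4 is a stereocentre no longer; the stereochemical information of the product lies in the double bond between C2 and C4, which the structure draws with a defined geometry.

As drawn, this reaction is an electrocyclic ring opening of a cyclobutenone to a vinylketene; a card of that class is counted over 30 such reactions that we have computed ourselves, each with a path that joins its two ends; all of them are computed here along the path that forms the new stereogenic double bond in the (Z) form, and start from a 4-fluorocyclobutenone with a group at position 3. Energies are electronic energies at ωB97M-V/def2-TZVP//B3LYP-D3(BJ)/def2-SVP in the gas phase; a barrier counts from the minimum at the reactant end of the path. The card's barriers have a median of 26.0 kcal/mol; eight of ten lie between 24.6 kcal/mol and 38.5 kcal/mol. As an estimate for a member left out, the median of the others has a mean absolute error of 3.0 kcal/mol; for 77% of the members it lies within two kcal/mol. The card's estimate for this reaction, made without it, comes to 26.0 kcal/mol. Computed for this reaction itself, the barrier is 24.6 kcal/mol. This barrier lies at the lower edge of the span in which eight of ten of the card's barriers lie. The estimate is 1.4 kcal/mol too high; this miss is smaller than the card's mean error, 3.0 kcal/mol. At the saddle point, C7-C4 measures 2.07 Å to 2.12 Å in eight of ten of the card's reactions, 2.10 Å by the card's estimate and 2.10 Å in the calculation. By how far its bonds have changed, this is a central transition state.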